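`C/[CH:8]=[C:7](O)/[N:1]=[C:3](\C)O`

Four atoms carry the whole change: C3, N1, C7 and C8, which form a ring of four at the saddle point. In the open-chain reactant `C/[CH:8]=[C:7](O)/[N:1]=[C:3](\C)O` they stand in a row. C8 is the carbon at the end of a carbon-carbon double bond and bears a methyl group and a hydrogen. C7 bears a hydroxyl group and is singly bonded to N1. N1 is doubly bonded to C3, which carries a methyl group and a second hydroxyl group. The product `C[C@@H:8]1[C:7](O)=[N:1][C@@:3]1(C)O` contains a ring made of these four atoms. To reach it, the two ends of the row must meet, and C3-C8 forms as a new bond. Within the chain, C7-C8 drops to a single bond, C7-N1 rises to a double bond, and C3-N1 drops to a single bond. Both C3 and C8 become stereocentres in the product.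

The saddle point and the minima on either side of it were optimised with one method only, and every other method is a single point on those geometries. How high is the climb to the ring closure, and how does that height move when the method changes? For what comes next, the level is B3LYP-D3(BJ)/def2-SVP in the gas phase and the energies are given in electronic energy, unless something else is named; a barrier is counted from the minimum at the reactant end of the path. For the ring closure the calculation gives a barrier of 33.7 kcal/mol in electronic energy above the minimum at the reactant end of the path at B3LYP-D3(BJ)/def2-SVP in the gas phase. The energy change across the step is a reaction energy of 11.4 kcal/mol in electronic energy between the minima at the two ends of the path at B3LYP-D3(BJ)/def2-SVP in the gas phase.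

What remains when the dispersion correction is removed from the same functional and basis set? The calculation then gives a barrier of 34.2 kcal/mol in electronic energy above the minimum at the reactant end of the path at B3LYP/def2-SVP//B3LYP-D3(BJ)/def2-SVP in the gas phase, and at B3LYP-D3(BJ)/def2-SVP, in electronic energy, the D3(BJ) dispersion term moves the barrier, counted from the minimum at the reactant end of the path, by 0.5 kcal/mol, which counts as about the same. For the energy change across the step it gives a reaction energy of 12.1 kcal/mol in electronic energy between the minima at the two ends of the path at B3LYP/def2-SVP//B3LYP-D3(BJ)/def2-SVP in the gas phase.

What does the other functional, with its own basis set, give? Here the calculation yields a barrier of 34.5 kcal/mol in electronic energy above the minimum at the reactant end of the path at M06-2X/def2-TZVP//B3LYP-D3(BJ)/def2-SVP in the gas phase. The step itself comes out with a reaction energy of 7.8 kcal/mol in electronic energy between the minima at the two ends of the path at M06-2X/def2-TZVP//B3LYP-D3(BJ)/def2-SVP in the gas phase. As for the climb, going from B3LYP-D3(BJ)/def2-SVP to M06-2X/def2-TZVP//B3LYP-D3(BJ)/def2-SVP, in electronic energy in the gas phase, moves the barrier, counted from the minimum at the reactant end of the path, by 0.8 kcal/mol, which counts as about the same.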